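How far along its path does the saddle point of this step lie, and where does it stand among the steps of its class?

At the reactant end of the path, before any bond has started to change, the reactant is one molecule. The reaction as drawn is `C[C@@H:1]1[C:8](c2ccccc2F)=[CH:6][CH2:9][S:2]1(=O)=O>>C/[CH:1]=[C:8](/c1ccccc1F)[CH:6]=[CH2:9].O=[S:2]=O`. The step drawn here, read from left to right, is a cheletropic loss of sulfur dioxide from a 3-sulfolene to a diene.

The reactant, `C[C@@H:1]1[C:8](c2ccccc2F)=[CH:6][CH2:9][S:2]1(=O)=O`, holds a ring of five atoms that runs C1, C8, C6, C9, S2 and back to C1. S2 is a sulfur bearing two oxygens, each drawn with a double bond, and its other two bonds go to the ring carbons C1 and C9. C8 and C6 share the one carbon-carbon double bond of the ring. C1 and C9 are both saturated carbons, and they differ in what they carry. C1 is a stereocentre with a methyl group and one hydrogen, and it stands next to C8. C9 is a methylene carbon with two hydrogens and no other group, and it stands next to C6. C8 bears a fluorophenyl group, whose fluorine sits on the ring carbon adjacent to the point of attachment. C6 bears one hydrogen.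

The products are the diene `C/[CH:1]=[C:8](/c1ccccc1F)[CH:6]=[CH2:9]` and sulfur dioxide, `O=[S:2]=O`. Comparing the two sides, C1-S2 breaks and C9-S2 breaks in the same step. S2 leaves the carbon chain and keeps its two oxygens. Along the chain, C1-C8 rises to a double bond, C6-C9 rises to a double bond, and C8-C6 drops to a single bond. The four carbons C1, C8, C6 and C9 stay joined as one chain throughout. In the diene the methyl group stays on C1 and the fluorophenyl group stays on C8, at the two ends of the C1-C8 double bond. C6 keeps its hydrogen, and C9 is the unsubstituted methylene end of the diene.

A bond's progress is the share made of its change in Wiberg bond order from end to end of the path; the energies, electronic, in the gas phase, at B3LYP-D3(BJ)/def2-SVP, count from the minimum at the reactant end of the path. The step has a barrier of 22.6 kcal/mol and a reaction energy of +3.6 kcal/mol. The saddle point has C1-S2 at 2.21 Å (bond order 0.40) and C9-S2 at 2.48 Å (bond order 0.26). There the two breaking bonds have come 57% of their way on the mean; in its class, 408 steps computed alike, the median is 54% and eight of ten lie between 50% and 58%: this step lies at the upper edge of that span, within a point of its end. Of these steps the half with a reaction energy of +1.1 kcal/mol or under has its saddle points at a median of 54%, the other half at 55%: within a point of each other: in this class the two halves do not part; this step is of the half with the higher reaction energies. Beside two other classes computed alike, from the most downhill on, each with its median reaction energy and the median of how far the bonds have come at its saddle points: 78 steps of the kind a Diels-Alder reaction with an alkyne as the dienophile: -54.9 kcal/mol, 29%; 415 steps of the kind a 1,3-dipolar cycloaddition of a nitrone to an alkene: -20.9 kcal/mol, 39%; this step's own class, 408 steps: +1.1 kcal/mol, 54%. On a next step of this step's class allow for 4 points to either side of the class's median: eight of ten or more of its steps lie within that. With the geometries unchanged, a better level, ωB97M-V/def2-TZVP, gives this step a barrier of 37.2 kcal/mol and a reaction energy of +16.1 kcal/mol. At ωB97M-V/def2-TZVP the median reaction energy for this step's class would be about +14 kcal/mol in place of +1.1 kcal/mol.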